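A: Start from `C[C:4]1=[CH:1][NH:5][C:6]1=O`. It is a ring of four atoms as drawn: C4 bears a methyl group and is double-bonded to C1, C1 carries a hydrogen and is joined to N5, N5 carries a hydrogen and is joined to the carbonyl carbon C6, and C6 is bonded to C4.

B: And the other side of the arrow?

A: `[H]/[N:5]=[CH:1]\[C:4](C)=[C:6]=O`, an open chain. The methyl group still sits on C4 and the oxygen still sits on C6, while N5 keeps its hydrogen.

B: Then read the bonds off for me.

A: N5-C6 breaks. C6-C4 rises to a double bond. C4-C1 drops to a single bond. N5-C1 rises to a double bond. Nothing new forms.

B: One bond breaks, three change order. Which atoms take part at the saddle point?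

A: C1, C4, C6 and N5; at the transition state the reacting atoms form a ring of four atoms. The saddle point and the minima on both sides of it were optimised at B3LYP-D3(BJ)/def2-SVP, and every other level enters as a single point on those geometries.

B: Then my questions are these. How high is the barrier? How far does the number differ when another level is put on the same geometries? And what is the share of the dispersion term?

A: The convention comes ahead of any energy: what follows is electronic energy at B3LYP-D3(BJ)/def2-SVP in the gas phase wherever nothing else is named, with each barrier counted from the minimum at the reactant end of the path.

B: Take the dispersion term, then.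

A: At B3LYP-D3(BJ)/def2-SVP, in electronic energy, the D3(BJ) dispersion term moves the barrier, counted from the minimum at the reactant end of the path, by 0.7 kcal/mol, which counts as about the same.

B: Now the change of level, with the triple-zeta basis set. What does the Minnesota one do?

A: Set against B3LYP-D3(BJ)/def2-SVP, M06-2X/def2-TZVP//B3LYP-D3(BJ)/def2-SVP raises the barrier, counted from the minimum at the reactant end of the path, by 3.3 kcal/mol, both in electronic energy in the gas phase.

B: And the range-separated one?

A: Set against B3LYP-D3(BJ)/def2-SVP, ωB97M-V/def2-TZVP//B3LYP-D3(BJ)/def2-SVP raises the barrier, counted from the minimum at the reactant end of the path, by 2.6 kcal/mol, both in electronic energy in the gas phase.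

B: Those are shifts. I want the barriers themselves, in the same order of levels.

A: For this ring opening, the barrier in electronic energy above the minimum at the reactant end of the path in the gas phase, always with the saddle point and the minima on both sides as optimised at B3LYP-D3(BJ)/def2-SVP, comes to 25.9 kcal/mol at B3LYP-D3(BJ)/def2-SVP, 26.6 kcal/mol at B3LYP/def2-SVP, 29.2 kcal/mol at M06-2X/def2-TZVP and 28.5 kcal/mol at ωB97M-V/def2-TZVP.

B: What about the energy between the two minima? Begin with the geometry's own level.

A: There the calculation finds a reaction energy of -5.8 kcal/mol in electronic energy between the minima at the two ends of the path at B3LYP-D3(BJ)/def2-SVP in the gas phase.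

B: With the dispersion term left out?

A: The opening comes with a reaction energy of -5.1 kcal/mol in electronic energy between the minima at the two ends of the path at B3LYP/def2-SVP//B3LYP-D3(BJ)/def2-SVP in the gas phase.

B: And the two single points with the triple-zeta basis set?

A: The computed value is a reaction energy of -4.8 kcal/mol in electronic energy between the minima at the two ends of the path at M06-2X/def2-TZVP//B3LYP-D3(BJ)/def2-SVP in the gas phase.

B: The remaining one?

A: The open chain `[H]/N=C\C(C)=C=O` is reached with a reaction energy of -3.6 kcal/mol in electronic energy between the minima at the two ends of the path at ωB97M-V/def2-TZVP//B3LYP-D3(BJ)/def2-SVP in the gas phase.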